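As someone who makes molecules, I start at the reactant end of the path, where every bond stands as drawn in this small ester: `N#C[CH2:1][C@H:3](C(F)(F)F)[O:2][CH:5]=[O:4]`. The step as drawn is `N#C[CH2:1][C@H:3](C(F)(F)F)[O:2][CH:5]=[O:4]>>N#C/[CH:1]=[CH:3]/C(F)(F)F.[O:2]=[CH:5][OH:4]`. The step drawn here, read from left to right, is an ester pyrolysis (syn elimination of an acid from a carboxylic or carbonic ester).

Take the left side atom by atom. C1 carries the cyano group and H1. C3, its neighbour, carries the trifluoromethyl group and O2. O2 is joined to C5, and C5 is double-bonded to O4. The right side has two molecules: `N#C/[CH:1]=[CH:3]/C(F)(F)F`, with the cyano group and the trifluoromethyl group on the two ends of a carbon-carbon double bond, and `O=CO`, formic acid. In a synthetic plan this is the step that lets go of formic acid and leaves a double bond between C1 and C3.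

Comparing the two sides tells me what must happen. H1 leaves C1, so H1-C1 breaks, and H1-O4 forms. C3-O2 breaks as well. That makes one new bond and two lost ones. The drawing also demands this: C1-C3 rises to a double bond, O2-C5 rises to a double bond, and C5-O4 drops to a single bond. So O2 ends up as the carbonyl oxygen of the acid, and O4 ends up carrying the former H1. The reacting atoms H1, C1, C3, O2, C5 and O4 form a ring of six atoms at the transition state.

Those are the structures; now the numbers. Here the level is B3LYP-D3(BJ)/def2-SVP in the gas phase, energies are told in electronic energy and a barrier is measured from the minimum at the reactant end of the path, save where something else is named. By bond order is meant the Wiberg bond order in the IAO basis, by charge the IAO charge.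

The atom to watch on the way up is H1, with C3-O2 beside it. The point at 26% of the stretch of the path in which the bonds change has an electronic energy at B3LYP-D3(BJ)/def2-SVP in the gas phase of 26.8 kcal/mol above the minimum at the reactant end of the path, with 1.53 Å for H1-O4 (bond order 0.14), 1.12 Å for H1-C1 (0.73), 1.68 Å for C3-O2 (0.78).

Where does the transition state lie? The transition state is reached at 42% of the stretch of the path in which the bonds change. What does it cost to get there? The calculation gives a 41.5 kcal/mol barrier at B3LYP-D3(BJ)/def2-SVP in the gas phase, in electronic energy, above the minimum at the reactant end of the path, and alongside it a 45.2 kcal/mol barrier at ωB97M-V/def2-TZVP//B3LYP-D3(BJ)/def2-SVP in the gas phase, in electronic energy, above the minimum at the reactant end of the path. How far have the bonds got by then? The three forming and breaking bonds have made 57% of their change in bond order at the transition state, on average: by that measure (under 40% early, over 60% late) it is central; where it lies on the way, in per cent of the stretch, is another measure. Along the path the bonds change in one stage.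

Now back to H1, C1 and O4, and to C3-O2. The point at 96% of the stretch of the path in which the bonds change has an electronic energy at B3LYP-D3(BJ)/def2-SVP in the gas phase of 23.4 kcal/mol above the minimum at the reactant end of the path, with 0.98 Å for H1-O4 (bond order 0.79), 1.94 Å for H1-C1 (0.04), 2.22 Å for C3-O2 (0.09). The path goes on beyond the point at 96% of that stretch: the energy there is still 13.6 kcal/mol above the minimum at the product end of the path. For the step as a whole the calculation has a reaction energy of 9.8 kcal/mol at B3LYP-D3(BJ)/def2-SVP in the gas phase, in electronic energy, between the minima at the two ends of the path.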